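The bonds to be made in `O=c1o[cH:4][cH:9][cH:6][c:3]1Cl.c1csc([C:2]#[CH:1])c1>>O=C1O[C@H:4]2[CH:9]=[CH:6][C@:3]1(Cl)[CH:1]=[C:2]2c1cccs1` are C3-C1 and C4-C2. The step drawn here, read from left to right, is a Diels-Alder reaction of a 2-pyrone with an alkyne. The pyrone `O=c1o[cH:4][cH:9][cH:6][c:3]1Cl` is a six-membered ring of five carbons and one oxygen, with a carbonyl carbon between the ring oxygen and C3. The alkyne `[CH:1]#[C:2]c1cccs1` carries a hydrogen on C1 and a thiophene ring on C2, joined to C2 through the thiophene carbon next to sulfur. C3 and C4 are the ends of the four-carbon chain C3, C6, C9, C4 in the pyrone ring. C3 bears chlorine and the carbonyl carbon; C4 bears a hydrogen and the ring oxygen. The drawing calls for no bond to break. C3-C1 joins the chlorine-bearing carbon to the hydrogen-bearing end of the alkyne, and C4-C2 joins the carbon next to the ring oxygen to the thiophene-bearing end. Within the pyrone, C3-C6 and C9-C4 each drop to a single bond, and C6-C9 rises to a double bond. C1-C2, a triple bond in the alkyne, is a double bond in the product `O=C1O[C@H:4]2[CH:9]=[CH:6][C@:3]1(Cl)[CH:1]=[C:2]2c1cccs1`. In that product C3 and C4 are the bridgeheads of a bicyclic skeleton with three links between them: C6-C9, C1-C2, and the carbonyl carbon with the ring oxygen. Each of the two bridgeheads has four single bonds. The barriers told here are electronic energies, all at B3LYP-D3(BJ)/def2-SVP; barriers are heights above the separated molecules; a solvent model enters by single points alone, on the geometries optimised in the gas phase. The barrier of this step is 18.2 kcal/mol in the gas phase, 20.2 kcal/mol in a conductor-like polarizable continuum model of acetonitrile: the change of medium shifts the barrier by +2.0 kcal/mol. Taking the 389 counted steps of the class together, eight of ten shifts lie from +0.4 kcal/mol to +2.2 kcal/mol, around a median of +1.3 kcal/mol; this step is one of the counted; it lies within that span. As for a further step of this class, the estimate of the barrier in the conductor-like model of acetonitrile is the value in the gas phase plus 1.3 kcal/mol, plus or minus 0.9 kcal/mol, the farthest that the span runs from its median; the margin speaks of the shift alone and leaves open whether the continuum model is right; with 0.9 kcal/mol of margin on 1.3 kcal/mol, eight cases of ten share the sign of the shift, while its size runs from +0.4 kcal/mol to +2.2 kcal/mol. Carried out on this step, the rule gives 18.2 kcal/mol plus 1.3 kcal/mol, that is 19.5 kcal/mol; the barrier computed in the conductor-like model of acetonitrile is 20.2 kcal/mol, a distance of 0.7 kcal/mol, inside the margin; had nothing been added, 2.0 kcal/mol would lie between the two.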